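`COC(=O)Oc1ccc[c:2]([O:3][C:6](SC)=[S:7])c1`

On the board we have C2-S7 to make and C2-O3 to break, in `COC(=O)Oc1ccc[c:2]([O:3][C:6](SC)=[S:7])c1>>COC(=O)Oc1ccc[c:2]([S:7][C:6](SC)=[O:3])c1`. As drawn, from left to right, this step is a 1,3 shift of an aryl group from oxygen to sulfur in O-aryl thiono compounds.

Let us read the left side slowly. C2 is a ring carbon, and O3 links it to C6, which carries S7 through a double bond and also holds a methylthio group. On the right side S7 has become the link between C2 and C6, and O3 is the atom doubly bonded to C6. So O3-C6 rises to a double bond and C6-S7 drops to a single bond. The rest of the ring, with its carbonate group, stays as drawn.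

We located the saddle point and the minima on both sides by optimising at B3LYP-D3(BJ)/def2-SVP, and every other level we write up here is a single point on those geometries. Two questions stay open. How high is the barrier for this shift? And how far does that number differ from level to level?

Unless something else is named, barriers are counted from the reactant at its lowest located minimum and given in electronic energy, in the gas phase, at B3LYP-D3(BJ)/def2-SVP.

We take the shifts before the barriers, and we start with the dispersion term itself, where at B3LYP-D3(BJ)/def2-SVP, in electronic energy, the D3(BJ) dispersion term moves the barrier, counted from the reactant at its lowest located minimum, by 0.2 kcal/mol: the two values count as about the same. Next we change only the basis set, and in electronic energy in the gas phase, the change from B3LYP-D3(BJ)/def2-SVP to B3LYP-D3(BJ)/def2-TZVP//B3LYP-D3(BJ)/def2-SVP lowers the barrier, counted from the reactant at its lowest located minimum, by 2.1 kcal/mol. Then we change functional and basis set at once, and in electronic energy in the gas phase, the change from B3LYP-D3(BJ)/def2-SVP to M06-2X/6-31G(d)//B3LYP-D3(BJ)/def2-SVP raises the barrier, counted from the reactant at its lowest located minimum, by 5.4 kcal/mol. Our final change keeps the basis set of the starting level and replaces the functional, and in electronic energy in the gas phase, the change from B3LYP-D3(BJ)/def2-SVP to PBE0-D3(BJ)/def2-SVP//B3LYP-D3(BJ)/def2-SVP moves the barrier, counted from the reactant at its lowest located minimum, by 0.9 kcal/mol: the two values count as about the same.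

Now we can write the barriers themselves in a column, in the same order: the barrier in electronic energy above the reactant at its lowest located minimum in the gas phase, always with the saddle point and the minima on both sides as optimised at B3LYP-D3(BJ)/def2-SVP, comes to 40.3 kcal/mol at B3LYP-D3(BJ)/def2-SVP, 40.5 kcal/mol at B3LYP/def2-SVP, 38.2 kcal/mol at B3LYP-D3(BJ)/def2-TZVP, 45.7 kcal/mol at M06-2X/6-31G(d) and 41.2 kcal/mol at PBE0-D3(BJ)/def2-SVP.

Now the other end of the path, the product against the reactant. The calculation gives a -13.1 kcal/mol reaction energy in electronic energy between the reactant and the product, each at its lowest located minimum at B3LYP-D3(BJ)/def2-SVP in the gas phase. Beside it we write a -12.9 kcal/mol reaction energy in electronic energy between the reactant and the product, each at its lowest located minimum at B3LYP/def2-SVP//B3LYP-D3(BJ)/def2-SVP in the gas phase. Then comes a -15.5 kcal/mol reaction energy in electronic energy between the reactant and the product, each at its lowest located minimum at B3LYP-D3(BJ)/def2-TZVP//B3LYP-D3(BJ)/def2-SVP in the gas phase. The column closes with a -11.3 kcal/mol reaction energy in electronic energy between the reactant and the product, each at its lowest located minimum at M06-2X/6-31G(d)//B3LYP-D3(BJ)/def2-SVP in the gas phase and a -13.2 kcal/mol reaction energy in electronic energy between the reactant and the product, each at its lowest located minimum at PBE0-D3(BJ)/def2-SVP//B3LYP-D3(BJ)/def2-SVP in the gas phase.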